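Let us start with what sits where on the board: `C[Si](C)(C)[CH:2]=[C:9]=O.CC(C)[CH:3]=[O:6]>>CC(C)[C@H:3]1[C@H:2]([Si](C)(C)C)[C:9](=O)[O:6]1`. C2 carries the trimethylsilyl group and one hydrogen, and it is double-bonded to C9, which also holds the ketene oxygen. C3 carries the isopropyl group and one hydrogen, and it is double-bonded to O6. The step drawn here, read from left to right, is a [2+2] cycloaddition of a ketene with a carbonyl compound to a beta-lactone. Two bonds form here: C2-C3 and C9-O6. We also see that C2-C9 drops to a single bond and C3-O6 drops to a single bond. The drawn lactone has a four-membered ring.

Let us hear what one would expect from these structures alone. The forecaster reasoned that O6 would seek the electrophilic C9, and that C9-O6 would change before C2-C3. It reasoned that the silyl group should stabilize negative charge at C2, and that the isopropyl group should make C3 a better cation center. The forecaster expected a transition state central on the path. It expected one transition state and no intermediate, on a path in one stage. The forecaster reasoned that the silyl group should make C9 less electrophilic than in a bare ketene, and that the aliphatic aldehyde would not be strongly activated; it guessed a figure for the barrier from those two points.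

Now we turn to the calculation. Two conventions go on the board: unless something else is named, an energy here is an electronic energy at B3LYP-D3(BJ)/def2-SVP in the gas phase, and a barrier is counted from the complex of the two partners. Charges are IAO charges and bond orders are Wiberg bond orders in the IAO basis.

Where does the transition state lie? The transition state lies at 40% of the stretch of the path in which the bonds change. The blind forecast that the transition state would be central does not hold: judged by how far the bond changes have come, the transition state is early. Take C2-C3 and C9-O6 at the saddle point: at 40% of the stretch of the path in which the bonds change the electronic energy at B3LYP-D3(BJ)/def2-SVP in the gas phase is 31.4 kcal/mol above the complex of the two partners, with C2-C3 at 2.27 Å (bond order 0.34), C9-O6 at 1.75 Å (0.47).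

How high is the saddle point? The calculation gives a 33.3 kcal/mol barrier in electronic energy above the complex of the two partners at ωB97M-V/def2-TZVP//B3LYP-D3(BJ)/def2-SVP in the gas phase. Beside it stands a 31.4 kcal/mol barrier in electronic energy above the complex of the two partners at B3LYP-D3(BJ)/def2-SVP in the gas phase. The blind forecast of 27.0 kcal/mol for the barrier in electronic energy above the complex of the two partners at B3LYP-D3(BJ)/def2-SVP in the gas phase was 4.4 kcal/mol too low.

Now the shape of the path. The blind forecast that the path would run in one stage holds: the path runs in one stage. And do C9-O6 and C2-C3 change together or one after the other? The forecast that C9-O6 would change before C2-C3 along the path has the numbers leaning in its favor: they put C9-O6 ahead, though not by enough on every measure for a firm call.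

Then we turn to C2-C3 and C9-O6 again: at 98% of the stretch of the path in which the bonds change the electronic energy at B3LYP-D3(BJ)/def2-SVP in the gas phase is 2.5 kcal/mol above the complex of the two partners, with C2-C3 at 1.66 Å (bond order 0.93), C9-O6 at 1.38 Å (0.99). At 98% of that stretch the path is not yet at its end: the energy there lies 23.8 kcal/mol above the minimum at the product end of the path. The step carries a -21.3 kcal/mol reaction energy in electronic energy between the minima at the two ends of the path at B3LYP-D3(BJ)/def2-SVP in the gas phase.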